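The forecaster could see the structures and the bonds that change, and it could see no number from the calculation. The structures are these: `O(CC)C(=O)c1[c:3](n2c(c(C(=O)OCC)cn2)nc1)[O-:2].[CH3:8][Br:7]>>O=C(OCC)c1cnc2n(ncc2C(OCC)=O)[c:3]1[O:2][CH3:8].[Br-:7]`. On the left stand the substrate, an anion with a formal negative charge on O2, and the bromomethane. O2 sits on C3, in the six-membered ring of a fused bicycle, and C8 is the methyl carbon bonded to Br7. Reading across the arrow, O2-C8 forms and C8-Br7 breaks, and bromide appears as the second product. What happens here is an SN2 attack on an alkyl halide by an aryloxide.

What does a reader of these structures have to judge here? The forecaster reasoned that O2 should be a weak nucleophile. It thought the charge on O2 would spread into the ring nitrogens and the neighbouring ester group. The forecaster argued that this charge would have to gather on O2 for the new bond to form. It expected the contacts between the methyl hydrogens and the anion to be partly lost at the transition state. The forecaster concluded that these two costs would decide the height of the barrier. The forecaster reasoned that a weak nucleophile should give a somewhat late transition state. The forecaster expected C8-Br7 to be stretched and O2-C8 to be long at that point.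

A sceptic asks next what stands behind any number given here. OrbMol v2 (a neural network potential) gave the energies and geometries. Numbers mean gas-phase electronic energy, measured from the complex of the two partners, unless said otherwise.

How high does the step stand? The calculation shows a 25.4 kcal/mol barrier; the blind guess of 20.5 kcal/mol for the barrier lay 4.9 kcal/mol too low. One initial conformer lies behind the barrier.

What do the three reacting atoms look like at the transition state? The computed structure has O2-C8-Br7 at 174° at the saddle point.

How far have the bonds changed there? Bond orders (Wiberg) and charges come from GFN2-xTB. The saddle point shows a bond order of 0.45 for O2-C8 at the saddle and a bond order of 0.42 for C8-Br7. Beside these stands a bond order of 1.43 for C3-O2.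

And where has the charge gone? The substrate has given up charge at the saddle point, and the bromomethane has taken up charge at the saddle point.

That leaves the lengths themselves. Take the bond to bromine. On the reactant side the computed structure has C8-Br7 measuring 1.96 Å at the reactant end of the path. The saddle point has C8-Br7 at 2.60 Å in the transition structure, and the forecast of 2.36 Å for C8-Br7 was 0.24 Å too short.

Now the new bond. The product shows O2-C8 measuring 1.45 Å at the end of the path. At the transition state the calculation places O2-C8 at 1.83 Å at the saddle, and the forecast of 1.93 Å for O2-C8 ended up 0.10 Å too long. The potential was trained to match ωB97M-V with def2-TZVPD.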